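Which bonds have to be made and broken in `CC[C:8]#[N+:4][CH2-:9].CCC[C:7](C)=[CH2:3]>>CCC[C@:7]1(C)[CH2:9][N:4]=[C:8](CC)[CH2:3]1`, and how high is the barrier of that step?

As drawn, from left to right, this step is a 1,3-dipolar cycloaddition of a nitrile ylide to an alkene.

Two bonds have to be made, C8-C3 and C9-C7, and each of them joins one molecule to the other. No bond breaks outright; C3-C7 drops to a single bond. Start with the nitrile ylide. Its reacting chain runs from C9 through N4 to C8. C9 is a methylene end with a formal negative charge, N4 has a formal positive charge and a triple bond to C8, and C8 bears an ethyl group. Now the alkene. Its double bond joins C3, a methylene end, to C7, which bears a methyl group and a propyl group. The new bonds therefore tie the ethyl-bearing carbon of the ylide to the methylene end of the alkene, and the methylene end of the ylide to the substituted alkene carbon. The product has a new five-membered ring of C7, C9, N4, C8 and C3. In it N4 has a double bond to C8, C7 bears four carbon neighbours, and the formal charges are gone.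

Both barriers count from the separated molecules, at B3LYP-D3(BJ)/def2-SVP in the gas phase, with geometries and harmonic frequencies of that level; in this class two molecules meet at the saddle point. Vibrations keep half a quantum each even at absolute zero: the zero-point energy; its change on the way to the saddle point goes into the barrier. +0.9 kcal/mol: that is the correction of this step, whose barrier is 6.5 kcal/mol in electronic energy and 7.4 kcal/mol with zero-point energy. Four in five of 250 counted steps of the class show a correction from +0.9 kcal/mol to +1.6 kcal/mol, median +1.2 kcal/mol; this step's correction lies at the lower end of that range. The rule to carry over: electronic barrier plus 1.2 kcal/mol gives the barrier with zero-point energy, within 0.4 kcal/mol for at least four in five counted steps. Checked on this step itself: 7.7 kcal/mol from the rule, 7.4 kcal/mol from the calculation, a distance of 0.3 kcal/mol, inside the margin.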